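`C[c:3]1[n:1][n:7][cH:8][n:5][n:10]1.C[C:2](C)=[CH2:11]`

Which bonds have to be made and broken? Look at C3-C2, C8-C11 and the ring bonds at C3 and C8 as you read the reaction: `C[c:3]1[n:1][n:7][cH:8][n:5][n:10]1.C[C:2](C)=[CH2:11]>>C[C@:3]12[N:1]=[N:7][C@H:8]([N:5]=[N:10]1)[CH2:11][C:2]2(C)C`. The step drawn here, read from left to right, is a Diels-Alder reaction of an azine with an alkene.

What are the two molecules? The azine is a methyl tetrazine, a six-membered ring of two carbons and four nitrogens. C3 and C8 are its carbons: C3 bears a methyl group and C8 a hydrogen. Between them stand N1 and N7 on one side of the ring, and N10 and N5 on the other. The alkene is isobutene: C2 bears two methyl groups, C11 bears two hydrogens, and C2-C11 is its double bond.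

Which atoms meet? As drawn, C3 meets C2 and C8 meets C11: the ring carbon with the methyl group goes to the dimethyl end of the alkene, and the ring carbon with the hydrogen goes to the methylene end. Two bonds form: C3-C2 and C8-C11. And what breaks? No bond breaks outright; seven bonds change order. In the alkene, C2-C11 drops to a single bond. In the ring, C3-N1 drops to a single bond, C3-N10 drops to a single bond, N7-C8 drops to a single bond and N5-C8 drops to a single bond. N1-N7 rises to a double bond, and N10-N5 rises to a double bond.

What do you have at the end? A bicyclic product, with C3 and C8 as bridgeheads and three two-atom bridges between them: N1 and N7, N10 and N5, C2 and C11. C3 now bears its methyl group, N1, N10 and C2; C8 bears its hydrogen, N7, N5 and C11. C2 bears its two methyl groups, C3 and C11; C11 bears its two hydrogens, C2 and C8.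

Barriers from the separated molecules, in electronic energy, in the gas phase, on geometries optimised at B3LYP-D3(BJ)/def2-SVP. +0.7 kcal/mol: by so much this step's barrier moves from M06-2X/def2-TZVP, 14.7 kcal/mol, to ωB97M-V/def2-TZVP, 15.4 kcal/mol. Eight of ten of the 221 steps of its class computed alike show a move between -0.1 kcal/mol and +0.6 kcal/mol, with a median of +0.3 kcal/mol: this step lies over the upper end of that span. A small median move, +0.3 kcal/mol: on a next step of this class computed alike allow for 0.4 kcal/mol around the barrier at M06-2X/def2-TZVP with the median added: so near the sum came to the barrier at ωB97M-V/def2-TZVP in eight of ten or more of these steps. On this step itself 14.7 kcal/mol with the median added gives 15.0 kcal/mol, 0.4 kcal/mol from the 15.4 kcal/mol at ωB97M-V/def2-TZVP: within that allowance.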